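`c1ccc([C:3](CCc2cnnn2C2CCCC2)=[O:5])cc1.[RuH:4]<-1<-2<-3<-4<-56(<-[NH2:1]CC[N]6S(c6ccc(C)cc6)(=O)=O)<-[cH]6[cH]1[cH]5[cH]2[cH]4[cH]63`

The organic partner is a phenyl ketone: its carbonyl carbon C3 is joined to the phenyl ring and to a saturated chain that ends in a triazole ring bearing a cyclopentyl group. The ketone is bound to no metal atom; in the drawing it stands as a separate molecule beside the ruthenium complex, and neither C3 nor O5 carries a bond to Ru4. The step, from ketone to alcohol, is this: `c1ccc([C:3](CCc2cnnn2C2CCCC2)=[O:5])cc1.[RuH:4]<-1<-2<-3<-4<-56(<-[NH2:1]CC[N]6S(c6ccc(C)cc6)(=O)=O)<-[cH]6[cH]1[cH]5[cH]2[cH]4[cH]63>>c1ccc([C@H:3](CCc2cnnn2C2CCCC2)[OH:5])cc1.[Ru:4]1<-2<-3<-4<-5<-6([N](CC[NH:1]1)S(=O)(c1ccc(cc1)C)=O)<-[cH]1[cH]6[cH]5[cH]2[cH]3[cH]41`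

A neural network potential named OrbMol v2 gave the coordinates and energies. Arrows in the drawing mark ligand atoms that lend electrons to the metal, and neighbouring carbons with arrows are held side-on as one unit. What happens here is the reduction of a carbonyl group by a ruthenium hydride and the amine bound beside it. In the starting complex Ru4 holds benzene and a tosylated ethylenediamine. The metal also holds the hydride H4, the amine nitrogen N1 of the diamine carries H1, and the other nitrogen of the diamine bears the sulfonyl group. As the drawing has it, C3-H4 and O5-H1 form while Ru4-H4 and N1-H1 break. After the step, the ketone has become a secondary alcohol with a defined configuration at C3, and Ru4 keeps its ring ligand and its diamine. At the start and at the end the two molecules lie together as a single complex.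

Which side of the carbonyl does the hydride reach? The aromatic ring on C3 faces the ring ligand of Ru4, and the opposite arrangement was not computed. Does an intermediate interrupt the transfer? The path runs through to the alcohol, and it is less sure that no ion pair, with the hydride alone moved, lies on the way behind a saddle point of its own.

Bond lengths at the start and the end are left out, as too few were checked. At the saddle point the hydride lies nearer to carbon than to the metal but still bridges both, and the proton is on the move. C3-H4 is 1.24 Å in the transition structure, and at the transition state Ru4-H4 stands at 1.95 Å. At the transition state N1-H1 is 1.16 Å, and at the saddle point O5-H1 measures 1.34 Å. At the transition state O5-C3 is 1.33 Å, and Ru4-N1 stands at 2.08 Å in the transition state. The angle Ru4-H4-C3 is 143° at the transition state, and the angle N1-H1-O5 is 165° in the transition structure.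

OrbMol v2 aims to copy ωB97M-V/def2-TZVPD, and a small network taught at that level on similar steps corrected the electronic energies. Zero-point energy is left out of the electronic energies, while a hydrogen moves in this step. The scale is gas-phase electronic energy, from the starting minimum. The hydrogen transfer passes over a saddle point 17.5 kcal/mol above the start. Only one starting arrangement and conformer of the partners was followed. The end lies 4.0 kcal/mol above the start. The alcohol complex returns over a return barrier of 13.5 kcal/mol. The remaining steps of the cycle were not calculated.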